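Two groups sit on the five-membered ring of the reactant: a benzene ring that bears a second benzene ring with a cyano group, and a carbonyl oxygen. The reaction as drawn is `N#Cc1cccc(-c2ccc(-[c:7]3[n:2][s:1][c:6](=O)[o:8]3)cc2)c1>>N#Cc1cccc(-c2ccc([C:7]#[N+:2][S-:1])cc2)c1.O=[C:6]=[O:8]`. The benzene ring stands on C7 and the carbonyl oxygen on C6. O8 lies between C6 and C7, and S1 lies between C6 and N2.

What must change in the bonds? C7-O8 and S1-C6 break, and the ring opens into two molecules. C6-O8 rises to a double bond, and C7-N2 ends as the triple bond of the product. N2 then carries a formal positive charge and S1, now the terminal atom, a formal negative charge. The cyano group and both benzene rings are drawn alike on the two sides.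

The step drawn here, read from left to right, is a loss of carbon dioxide from a 1,3,4-oxathiazol-2-one to a nitrile sulfide.

How high is the saddle point of this step? The saddle point and the minima on both sides were optimised at B3LYP-D3(BJ)/def2-SVP, and each further level is a single point on those geometries. The level is B3LYP-D3(BJ)/def2-SVP in the gas phase and the energies are given in electronic energy, unless something else is named; a barrier is counted from the reactant at its lowest located minimum. The calculation arrives at a barrier of 34.1 kcal/mol in electronic energy above the reactant at its lowest located minimum at B3LYP-D3(BJ)/def2-SVP in the gas phase.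

What do the two single-point levels give for the same saddle point? The first yields a barrier of 41.7 kcal/mol in electronic energy above the reactant at its lowest located minimum at M06-2X/6-31G(d)//B3LYP-D3(BJ)/def2-SVP in the gas phase. The second yields a barrier of 41.3 kcal/mol in electronic energy above the reactant at its lowest located minimum at ωB97X-D/def2-TZVP//B3LYP-D3(BJ)/def2-SVP in the gas phase.

And what separates the two sides of the equation, with the carbon dioxide gone? The step comes with a 14.6 kcal/mol reaction energy in electronic energy between the separate, relaxed molecules of the two sides at B3LYP-D3(BJ)/def2-SVP in the gas phase. Next comes a 20.2 kcal/mol reaction energy in electronic energy between the separate, relaxed molecules of the two sides at M06-2X/6-31G(d)//B3LYP-D3(BJ)/def2-SVP in the gas phase. Then comes a 17.3 kcal/mol reaction energy in electronic energy between the separate, relaxed molecules of the two sides at ωB97X-D/def2-TZVP//B3LYP-D3(BJ)/def2-SVP in the gas phase.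

One question remains: how far does each single-point barrier stand from the barrier at the level of the geometry? For the first of the two, set against B3LYP-D3(BJ)/def2-SVP, M06-2X/6-31G(d)//B3LYP-D3(BJ)/def2-SVP raises the barrier, counted from the reactant at its lowest located minimum, by 7.6 kcal/mol, both in electronic energy in the gas phase. For the second, set against B3LYP-D3(BJ)/def2-SVP, ωB97X-D/def2-TZVP//B3LYP-D3(BJ)/def2-SVP raises the barrier, counted from the reactant at its lowest located minimum, by 7.2 kcal/mol, both in electronic energy in the gas phase.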